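In `C[C:7](F)=[C:8]=O.C1[CH:6]=[CH:5]1>>C[C@@:7]1(F)[C:8](=O)[C@H:6]2C[C@@H:5]12` the bonds to make are C7-C5 and C8-C6, while C7-C8 and C6-C5 each drops to a single bond. As drawn, from left to right, this step is a [2+2] cycloaddition of a ketene with an alkene to a cyclobutanone.

The ketene, `C[C:7](F)=[C:8]=O`, is a chain of C7, C8 and one oxygen, joined by two double bonds in a row. C7 is the substituted end of that chain: it carries a methyl group and a fluorine, and it has no hydrogen. C8 sits in the middle, bonded to C7 and to the oxygen and to nothing else. The alkene, `[CH:5]1=[CH:6]C1`, is cyclopropene: a three-membered ring of C5, C6 and one methylene carbon, with the double bond between C5 and C6. Each of C5 and C6 carries one hydrogen, and neither bears any other group. The ring is symmetric as drawn, so the labels C5 and C6 simply mark which alkene carbon meets which ketene carbon: C7 pairs with C5, and C8 pairs with C6. The methylene carbon stays joined to both alkene carbons, and none of its bonds change.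

New in `C[C@@:7]1(F)[C:8](=O)[C@H:6]2C[C@H:5]21` is a four-membered ring of C7, C8, C6 and C5, fused to the three-membered ring along C6-C5. C7 now bears the methyl group, the fluorine, C8 and C5. C8 is a ketone carbon between C7 and C6, and C5 and C6 each keep their hydrogen. The drawing fixes the configuration at C7, C6 and C5.

The geometries come from B3LYP-D3(BJ)/def2-SVP; the barriers, electronic energies in the gas phase, count from the separated molecules. Between M06-2X/def2-TZVP and ωB97M-V/def2-TZVP this step's barrier moves by +0.6 kcal/mol: from 6.6 kcal/mol to 7.2 kcal/mol. Its class, 86 steps computed alike, has a median of +0.1 kcal/mol for that change, with eight of ten from -0.5 kcal/mol to +0.5 kcal/mol: this step lies over the upper end of that span. A small median move, +0.1 kcal/mol: on a next step of this class computed alike allow for 0.6 kcal/mol around the barrier at M06-2X/def2-TZVP with the median added: so near the sum came to the barrier at ωB97M-V/def2-TZVP in eight of ten or more of these steps. For this step too the sum came within the allowance: 6.7 kcal/mol, 0.5 kcal/mol from its barrier at ωB97M-V/def2-TZVP.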